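Let us put the two molecules on the board: `C[CH3:3]` and `N[C:8](O)=[O:9]`. On the left we have a bare hydrocarbon: C3 carries a methyl group and three hydrogens, and H3 is one of those hydrogens. Nothing else sits on C3 or next to it. On the right, C8 is the only carbon, and it bears an amino group, a hydroxyl group and a double-bonded oxygen, O9. With the nitrogen labelled, the same molecule reads `O=[C:8](O)[NH2:6]`, and N6 is the amino nitrogen.

Now the fork. Both channels form C3-C8 and break C3-H3; what differs is the atom that takes H3. In channel 1, `C[CH3:3].N[C:8](O)=[O:9]>>C[CH2:3][C:8](N)(O)[OH:9]`, H3-O9 forms and C8-O9 drops to a single bond. We draw one molecule, `C[CH2:3][C:8](N)(O)[OH:9]`, in which C8 holds an ethyl group, the amino group and two hydroxyl groups. In channel 2, `C[CH3:3].O=[C:8](O)[NH2:6]>>C[CH2:3][C:8](=O)O.[NH3:6]`, H3-N6 forms and C8-N6 breaks, and we draw two molecules, `C[CH2:3][C:8](=O)O` and `[NH3:6]`. Each transition state has its reacting atoms in a ring of four: C3, H3, O9 and C8 in channel 1, and C3, H3, N6 and C8 in channel 2.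

Which of the two should have the lower barrier? The forecaster reasoned that the carbonyl pi bond would be the weakest bond that must give way in channel 1. It thought that O9 would be a natural acceptor for the hydrogen. In channel 2 the forecaster expected that a full carbon-nitrogen bond would be costlier to break than a pi bond. It expected that the ring of four around C8 would be tight. It reasoned that the stability of the products of channel 2 would pull that barrier down somewhat, and that what must be broken would govern the transition state more than what is gained. The forecaster expected that channel 1 would have the lower barrier.

For the energies, barriers are counted from the separate reactants, each as the data set optimised it on its own; unless something else is named they are given in electronic energy, in the gas phase, at B3LYP-D3/TZVP. The energies are the RGD1 data set's own, at B3LYP-D3/TZVP; the set assigned each saddle point to its reaction with a trained classifier and reports no path followed from any of them at a DFT level; bond orders and charges are ours, at B3LYP-D3(BJ)/def2-SVP on the data set's geometries. The blind forecast that channel 1 would have the lower barrier does not hold: the barrier in electronic energy at B3LYP-D3/TZVP in the gas phase (above the separate reactants, each as the data set optimised it on its own) on channel 1, 75.4 kcal/mol, and that on channel 2, 75.9 kcal/mol, are about the same.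

Now we look at the two saddle points, one picture each. Bond orders are Wiberg bond orders in the IAO basis, at B3LYP-D3(BJ)/def2-SVP on the data set's geometries. In channel 1 we read lengths of 2.28 Å for C3-C8 and 1.15 Å for H3-O9 and 1.56 Å for C3-H3 at the transition state of channel 1. How far have the new bonds come in that picture? C3-C8 has made 29% of its change in bond order, and H3-O9 has made 53% of its change in bond order. Of the two new bonds, H3-O9 is further along than C3-C8 at the transition state of channel 1. Setting the carbon-hydrogen bond beside the new carbon-carbon bond, at the transition state of channel 1, C3-C8 is less advanced than C3-H3.

Turning to channel 2, the optimised structure has lengths of 2.10 Å for C3-C8 and 1.20 Å for H3-N6 and 1.53 Å for C3-H3 and 1.56 Å for C8-N6 at the transition state of channel 2. On how far the bonds have come: C3-C8 has made 39% of its change in bond order, H3-N6 has made 55% of its change in bond order, and C8-N6 has made 34% of its change in bond order. At N6, at the transition state of channel 2, H3-N6 is further along than C8-N6. At C3, at the transition state of channel 2, C3-H3 is further along than C3-C8. For the two bonds that break, C3-H3 is further along than C8-N6 at the transition state of channel 2.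

Placing the two barriers beside each other, the barrier in electronic energy at B3LYP-D3/TZVP in the gas phase (above the separate reactants, each as the data set optimised it on its own) of channel 2 and that of channel 1 lie 0.5 kcal/mol apart, which counts as about the same. No winner is named among these channels: the data set holds further channels from this reactant that are not told here.

What do we see when the two transition states stand side by side on the board? The transition state is central in both channels. For the carbon-hydrogen bond, the two channels are about the same in the C3-H3 distance and the share of its change in bond order that C3-H3 has made, all at the transition state. The channels part at the new carbon-carbon bond: C3-C8 at the transition state of channel 1, 2.28 Å, is longer than that bond at the transition state of channel 2, 2.10 Å, and the share of its change in bond order that C3-C8 has made at the transition state of channel 1, 29%, is smaller than that at the transition state of channel 2, 39%. Turning to the product sides, the reaction energy in electronic energy at B3LYP-D3/TZVP in the gas phase (between the molecules of the two sides, each as the data set optimised it on its own) on channel 1, 7.3 kcal/mol, is higher than that on channel 2, -0.7 kcal/mol.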